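The two reactions start from structures that differ at one position. The dienes `[CH2:8]=[CH:6]/[CH:3]=[CH:5]/F` and `[CH2:8]=[CH:6]/[CH:3]=[CH:5]/C` carry a fluoro and a methyl group on the same carbon, C5, and each meets the same partner, `[CH2:7]=[CH:9]C(=O)C(F)(F)F`, a vinyl ketone with a trifluoromethyl group on its carbonyl carbon. C5 is a diene terminus and gains a bond to C9, the vinyl carbon that carries the carbonyl group. The other terminus, the methylene end C8, bonds to C7, the methylene end of the partner. Two bonds form, C8-C7 and C5-C9, and a ring of six carbons closes in the products `O=C([C@@H:9]1[CH2:7][CH2:8][CH:6]=[CH:3][C@@H:5]1F)C(F)(F)F` and `C[C@@H:5]1[CH:3]=[CH:6][CH2:8][CH2:7][C@@H:9]1C(=O)C(F)(F)F`. C6-C3 rises to a double bond, while C3-C5, C8-C6 and C7-C9 drop to single bonds. The group that varies stands directly on an atom that gains a bond. The transition state of each reaction is endo, with the ketone's carbonyl group s-cis to the C7-C9 double bond and the reacting atoms in a ring of six.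

The forecaster reasoned that a methyl group would act as a donor and raise the occupied frontier orbital of the diene. It reasoned that fluorine would lower that orbital by induction and reduce the nucleophilicity of the diene. The forecaster thought that this should count heavily against a dienophile as electrophilic as this ketone. It thought that partial positive charge at C5 would be better tolerated next to a methyl group than next to fluorine. The forecaster concluded that the electronic effect should decide the comparison. The forecaster expected the methyl member to have the lower barrier, and it expected a clear gap between the two.

The level is ωB97M-V/def2-TZVP//B3LYP-D3(BJ)/def2-SVP in the gas phase and the energies are given in electronic energy, unless something else is named; a barrier is counted from the separated molecules. On the direction of the effect, the blind forecast that the methyl member would have the lower barrier holds: the barrier in electronic energy above the separated molecules at ωB97M-V/def2-TZVP//B3LYP-D3(BJ)/def2-SVP in the gas phase for the methyl member, 10.8 kcal/mol, is lower than that for the fluoro member, 12.3 kcal/mol. The blind forecast of 1.5 kcal/mol for the gap by which the methyl member would lie below the other, both barriers taken in electronic energy above the separated molecules at ωB97M-V/def2-TZVP//B3LYP-D3(BJ)/def2-SVP in the gas phase, came out exactly right, which counts as a hit. The barrier in electronic energy above the separated molecules at ωB97M-V/def2-TZVP//B3LYP-D3(BJ)/def2-SVP in the gas phase of the fluoro member lies 1.5 kcal/mol above that of the methyl member. For comparison, the barrier in electronic energy above the separated molecules at B3LYP-D3(BJ)/def2-SVP in the gas phase for the methyl member, 2.7 kcal/mol, is lower than that for the fluoro member, 4.5 kcal/mol.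

The next place to look is the transition states, beginning with C5-C9, the forming bond at the carbon that bears the group. C5-C9 at the transition state of the methyl member, 2.83 Å, is longer than that bond at the transition state of the fluoro member, 2.74 Å. The other forming bond, C8-C7, stands at the opposite terminus of the diene. The optimised structures have lengths of 2.03 Å for C8-C7 and 2.74 Å for C5-C9 at the transition state of the fluoro member and lengths of 2.01 Å for C8-C7 and 2.83 Å for C5-C9 at the transition state of the methyl member. Bond orders are Wiberg bond orders in the IAO basis, at B3LYP-D3(BJ)/def2-SVP. Across the pair, the two members are about the same in the C8-C7 distance, the mean share of their change in bond order that the two forming bonds have made and the synchronicity, all at the transition state. At the transition state of the methyl member, C5-C9 is less advanced than C8-C7, and at the transition state of the fluoro member, C8-C7 is further along than C5-C9. The transition state is early in both members. Turning to the products, the reaction energy in electronic energy between the separate, relaxed molecules of the two sides at ωB97M-V/def2-TZVP//B3LYP-D3(BJ)/def2-SVP in the gas phase for the methyl member, -43.4 kcal/mol, is higher than that for the fluoro member, -47.3 kcal/mol.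

Does the C5-C9 distance at the transition state go along with the barrier here?

In this pair the lower barrier in electronic energy above the separated molecules at ωB97M-V/def2-TZVP//B3LYP-D3(BJ)/def2-SVP in the gas phase goes with the longer C5-C9 distance at the transition state.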